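Which groups sit on or next to the reacting atoms of `C[S@:7](=[N:4]C(=O)C1CC1)[C:9](C)(C)[CH3:6]>>C[S:7][NH:4]C(=O)C1CC1.C[C:9](C)=[CH2:6]`?

S7 carries a methyl group and the tert-butyl carbon C9, and it is drawn double-bonded to N4, with a defined configuration at S7. N4 carries a cyclopropanecarbonyl group, a carbonyl whose carbon holds a three-membered ring. C9 carries two methyl groups and the carbon C6, a methyl carbon with three hydrogens, one of them H6.

The step drawn here, read from left to right, is a syn elimination of a sulfilimine over five centres, the nitrogen taking the beta hydrogen, giving an alkene and a sulfenamide.

Which bonds change, and between which atoms? The H6-C6 bond breaks and the H6-N4 bond forms. The C9-S7 bond breaks, and C6-C9 rises to a double bond. The sulfur-nitrogen bond is drawn double in the reactant and single in the product.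

What is new in the products? The sulfenamide `C[S:7][NH:4]C(=O)C1CC1` bears the former H6 on N4, and S7 keeps one carbon, that of its methyl group. The alkene `[CH2:6]=[C:9](C)C` has its double bond between C6 and C9.

Harmonic frequencies, geometries and energies all come from B3LYP-D3(BJ)/def2-SVP, gas phase; both barriers are heights above the reactant at its lowest located minimum; throughout this class one molecule passes through the saddle point. At absolute zero the vibrations still hold energy, the zero-point energy; its change up to the saddle point corrects the electronic barrier.

This step's barrier goes from 20.6 kcal/mol in electronic energy to 17.1 kcal/mol with zero-point energy: by -3.5 kcal/mol. Counted over 95 of the class's steps, the correction has a median of -3.7 kcal/mol; the middle four fifths reach from -3.9 kcal/mol to -3.5 kcal/mol; the step told here lies at the upper end of that range.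

Take 3.7 kcal/mol off a further step's electronic barrier to estimate its barrier with zero-point energy; of the class's counted steps at least four in five lay within the margin, 0.2 kcal/mol. On this step the rule predicts 16.9 kcal/mol, the calculation finds 17.1 kcal/mol, 0.2 kcal/mol away, inside the margin. B3LYP-D3(BJ)/def2-SVP puts this step's electronic barrier too low: on the same geometries ωB97M-V/def2-TZVP gives 32.6 kcal/mol.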